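Look at the bonds you have to make in `Cc1ccc([C:1](=[O:10])[CH:9]=[C:7]=[O:4])cc1.C[CH:3]=[O:5]>>Cc1ccc([C:1]2=[CH:9][C:7](=[O:4])[O:5][C@H:3](C)[O:10]2)cc1`. Two bonds form: O10-C3 and C7-O5. What are these atoms? O10 is the oxygen on C1, next to the methyl-bearing benzene ring. C7 is the carbon that carries O4, and C9 stands between C1 and C7. C3 and O5 are the carbon and the oxygen of the aldehyde. What else changes in the drawing? C3-O5 drops to a single bond. O10-C1 drops to a single bond. C9-C7 drops to a single bond. C1-C9 rises to a double bond. The product `Cc1ccc(C2=CC(=O)O[C@H](C)O2)cc1` holds a six-membered ring.

The step drawn here, read from left to right, is a [4+2] cycloaddition of an alpha-oxoketene with a carbonyl compound to a 1,3-dioxin-4-one.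

So how high is the saddle point between these two ends? Which kind of energy do you quote, and where do you start counting? Let us fix a convention: barriers are counted from the separated molecules; unless something else is named they are given in electronic energy, in the gas phase, at ωB97M-V/def2-TZVP//B3LYP-D3(BJ)/def2-SVP.

Begin with the bare electronic energy, where the calculation gives a barrier of 2.5 kcal/mol in electronic energy above the separated molecules at ωB97M-V/def2-TZVP//B3LYP-D3(BJ)/def2-SVP in the gas phase. Zero-point energy comes next, and you read a barrier of 4.2 kcal/mol in electronic energy with zero-point energy above the separated molecules at ωB97M-V/def2-TZVP//B3LYP-D3(BJ)/def2-SVP in the gas phase. For enthalpy, the computed value is a barrier of 3.6 kcal/mol in enthalpy above the separated molecules at ωB97M-V/def2-TZVP//B3LYP-D3(BJ)/def2-SVP in the gas phase. Now take free energy, where the calculation arrives at a barrier of 16.5 kcal/mol in free energy (harmonic, 1 atm) above the separated molecules at ωB97M-V/def2-TZVP//B3LYP-D3(BJ)/def2-SVP in the gas phase. Change the treatment of the low modes and you have a barrier of 17.0 kcal/mol in free energy (low modes after Grimme, 1 atm) above the separated molecules at ωB97M-V/def2-TZVP//B3LYP-D3(BJ)/def2-SVP in the gas phase.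

What about the standard state? The standard state of a free energy for dissolved species is the reference concentration at which each species is counted, the molar scale in place of a pressure. On that scale you find a barrier of 14.6 kcal/mol in free energy (harmonic, 1 M) above the separated molecules at ωB97M-V/def2-TZVP//B3LYP-D3(BJ)/def2-SVP in the gas phase. With the low modes treated as before, the value is a barrier of 15.1 kcal/mol in free energy (low modes after Grimme, 1 M) above the separated molecules at ωB97M-V/def2-TZVP//B3LYP-D3(BJ)/def2-SVP in the gas phase.

Now move your zero. Start from the complex, and the calculation gives a barrier of 8.2 kcal/mol in electronic energy above the complex of the two partners at ωB97M-V/def2-TZVP//B3LYP-D3(BJ)/def2-SVP in the gas phase. From that same complex, the free energy comes out as a barrier of 10.5 kcal/mol in free energy (low modes after Grimme, 1 atm) above the complex of the two partners at ωB97M-V/def2-TZVP//B3LYP-D3(BJ)/def2-SVP in the gas phase. How far apart do the two zeros lie? Counted from the complex of the two partners the barrier in electronic energy at B3LYP-D3(BJ)/def2-SVP in the gas phase is 7.6 kcal/mol higher than counted from the separated molecules. Keep basis-set superposition in mind: with a double-zeta basis, partners that sit close use each other's basis functions, so the complex and the saddle point both come out a few kcal/mol too low relative to the separated molecules.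

Where does the step lead? The path has a reaction energy in electronic energy between the minima at the two ends of the path at B3LYP-D3(BJ)/def2-SVP in the gas phase that comes to -27.1 kcal/mol. The calculation finds a reaction energy in electronic energy between the minima at the two ends of the path at ωB97M-V/def2-TZVP//B3LYP-D3(BJ)/def2-SVP in the gas phase that comes to -27.2 kcal/mol.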